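How far along its path does the saddle point of `C[C:2]1=[C:1](F)[C@H:6]2CC[C@@H:3]1[C:5]2=[O:4]>>C[C:2]1=[CH:3]CC[CH:6]=[C:1]1F.[C-:5]#[O+:4]` lie, and does that go with the other steps of its kind?

Let us start with what the drawing shows at the reacting atoms. The carbonyl carbon C5 is joined to O4 by a double bond, and its two other neighbours are the carbons C3 and C6. Each of these two carries one hydrogen and one methylene group, and the two methylene groups are bonded to each other. C6 is also bonded to C1, and C3 to C2, and C1 and C2 are joined by a double bond. C1 bears a fluorine atom and C2 bears a methyl group. The two bonds at C5 therefore differ as drawn: C6-C5 has the fluorine-bearing carbon beside C6, while C3-C5 has the methyl-bearing carbon beside C3.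

The reactant `CC1=C(F)[C@H]2CC[C@@H]1C2=O` is a bicyclic ketone with seven carbons in its ring skeleton, and one of them is the carbonyl carbon. The products are `CC1=CCCC=C1F`, a ring of six carbons with two carbon-carbon double bonds, and `[C-]#[O+]`, carbon monoxide.

As drawn, from left to right, this step is a cheletropic loss of carbon monoxide from a cyclic ketone to a diene.

Now we can follow the atoms through the step. Two bonds break, C6-C5 and C3-C5. Both end at the carbonyl carbon, so C5 leaves with O4 as one small molecule, and the bond C5-O4 is drawn double in the ketone and triple in carbon monoxide. The ring of six carbons that stays behind is already present in the reactant, where the carbonyl carbon links two of its atoms. C3 and C6 each start with three carbon neighbours and end with two, and each keeps its hydrogen.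

The double bonds of the remaining ring are redrawn in the same step. C6-C1 rises to a double bond, C2-C3 rises to a double bond, and C1-C2 drops to a single bond. In the diene, C6 and C3 are thus the outer carbons, and C1 and C2 are the inner ones, still bearing the fluorine atom and the methyl group. The two methylene groups stay in place as the saturated link between C3 and C6.

Energies are electronic, at B3LYP-D3(BJ)/def2-SVP in the gas phase, counted from the minimum at the reactant end of the path; how far a bond has come means the share made of its change in Wiberg bond order between the path's two ends.

34.0 kcal/mol is the barrier, +5.5 kcal/mol the reaction energy.

At the saddle point C6-C5 measures 2.16 Å (bond order 0.37) and C3-C5 measures 2.01 Å (bond order 0.45).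

The 389 steps of its class, computed alike, have a median of 58% for how far the two breaking bonds have come at the saddle point, and eight of ten lie between 56% and 60%; here it is 55% on the mean: this step lies at the lower edge of that span, within a point of its end.

Halved at the median of their reaction energies, +28.9 kcal/mol, these steps show a median of 57% at the saddle points of the less uphill half and of 58% in the other half: within a point of each other: in this class the two halves do not part; this step is of the less uphill half.

Its class beside two others computed alike, in the order of their median reaction energies; each gives that median and the median of how far the bonds have come at the saddle points: a gas-phase four-centre addition of a single alcohol molecule across the two carbons of a ketene, 30 steps: -38.7 kcal/mol, 46%; a 1,3-dipolar cycloaddition of a diazo compound to a nitrile, 61 steps: -9.4 kcal/mol, 33%; this step's class, 389 steps: +28.9 kcal/mol, 58%.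

A next step of this step's class has 2 points to allow for around the class's median: eight of ten or more of its steps keep within that.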